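`COC(=O)c1ccc([S@:1]([CH2:6][CH3:5])=[O:4])cc1`

Start with the sulfur. S1 carries the oxygen O4, an ethyl group bound through C6, and a benzene ring with an ester group para to it. The methyl end of the ethyl group is C5, and it bears H5. Here is the step as drawn: `COC(=O)c1ccc([S@:1]([CH2:6][CH3:5])=[O:4])cc1>>[CH2:5]=[CH2:6].COC(=O)c1ccc([S:1][OH:4])cc1`. Which bonds must change? H5-C5 breaks, H5-O4 forms, C6-S1 breaks, S1-O4 drops to a single bond, and C5-C6 rises to a double bond.

The step drawn here, read from left to right, is a sulfoxide syn elimination.

How high should the barrier be? The forecaster reasoned that the sulfoxide oxygen was only a moderate base. It reasoned that nothing acidified the hydrogen on the plain ethyl group. It expected the hydrogen transfer to be intrinsically costly. The forecaster argued that the ester group would draw electron density from sulfur. That pull should ease the release of the alkyl fragment and leave the barrier a little under that of an unsubstituted dialkyl sulfoxide. And the reaction energy? The forecaster reasoned that a sulfenic acid was a weakly held and rather unstable group. It expected the electronic energy change to be clearly uphill.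

What does the calculation say? Unless something else is named, an energy here is an electronic energy at ωB97M-V/def2-TZVP on geometries from B3LYP-D3(BJ)/def2-SVP in the gas phase, and a barrier is counted from the reactant at its lowest located minimum. For this saddle point it arrives at a barrier in electronic energy above the reactant at its lowest located minimum at ωB97M-V/def2-TZVP//B3LYP-D3(BJ)/def2-SVP in the gas phase that comes to 35.4 kcal/mol. The blind forecast of 31.0 kcal/mol for the barrier in electronic energy above the reactant at its lowest located minimum at ωB97M-V/def2-TZVP//B3LYP-D3(BJ)/def2-SVP in the gas phase was 4.4 kcal/mol too low.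

Now walk from that bare electronic barrier through the other kinds of energy. With zero-point energy you reach a barrier in electronic energy with zero-point energy above the reactant at its lowest located minimum at ωB97M-V/def2-TZVP//B3LYP-D3(BJ)/def2-SVP in the gas phase that comes to 31.6 kcal/mol. What is the enthalpy of activation? It is the heat content of the saddle point minus that of the reactant. The calculation has a barrier in enthalpy above the reactant at its lowest located minimum at ωB97M-V/def2-TZVP//B3LYP-D3(BJ)/def2-SVP in the gas phase that comes to 31.3 kcal/mol. The free energy brings a barrier in free energy (harmonic, 1 atm) above the reactant at its lowest located minimum at ωB97M-V/def2-TZVP//B3LYP-D3(BJ)/def2-SVP in the gas phase that comes to 31.7 kcal/mol. Treat the low modes differently and you find a barrier in free energy (low modes after Grimme, 1 atm) above the reactant at its lowest located minimum at ωB97M-V/def2-TZVP//B3LYP-D3(BJ)/def2-SVP in the gas phase that comes to 31.8 kcal/mol. Turn to the other standard state and the harmonic route shows a barrier in free energy (harmonic, 1 M) above the reactant at its lowest located minimum at ωB97M-V/def2-TZVP//B3LYP-D3(BJ)/def2-SVP in the gas phase that comes to 31.7 kcal/mol. The route through the low modes shows a barrier in free energy (low modes after Grimme, 1 M) above the reactant at its lowest located minimum at ωB97M-V/def2-TZVP//B3LYP-D3(BJ)/def2-SVP in the gas phase that comes to 31.8 kcal/mol.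

What happens if you keep the geometries and change the level? With the saddle point and the minima on both sides kept as optimised at B3LYP-D3(BJ)/def2-SVP, the barrier in electronic energy above the reactant at its lowest located minimum in the gas phase comes to 23.2 kcal/mol at B3LYP-D3(BJ)/def2-SVP, 27.9 kcal/mol at B3LYP-D3(BJ)/6-31G(d), 30.0 kcal/mol at B3LYP-D3(BJ)/def2-TZVP, 33.8 kcal/mol at M06-2X/def2-TZVP and 35.4 kcal/mol at ωB97M-V/def2-TZVP. Now take each change against the geometry's own level. Going from B3LYP-D3(BJ)/def2-SVP to B3LYP-D3(BJ)/6-31G(d)//B3LYP-D3(BJ)/def2-SVP, in electronic energy in the gas phase, raises the barrier, counted from the reactant at its lowest located minimum, by 4.7 kcal/mol. Likewise, going from B3LYP-D3(BJ)/def2-SVP to B3LYP-D3(BJ)/def2-TZVP//B3LYP-D3(BJ)/def2-SVP, in electronic energy in the gas phase, raises the barrier, counted from the reactant at its lowest located minimum, by 6.8 kcal/mol. And finally, going from B3LYP-D3(BJ)/def2-SVP to M06-2X/def2-TZVP//B3LYP-D3(BJ)/def2-SVP, in electronic energy in the gas phase, raises the barrier, counted from the reactant at its lowest located minimum, by 10.6 kcal/mol.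

Where does the step lead? The path closes with a reaction energy in electronic energy between the minima at the two ends of the path at ωB97M-V/def2-TZVP//B3LYP-D3(BJ)/def2-SVP in the gas phase that comes to 14.1 kcal/mol. The geometry's own level gives a reaction energy in electronic energy between the minima at the two ends of the path at B3LYP-D3(BJ)/def2-SVP in the gas phase that comes to 5.5 kcal/mol. The separate molecules come in with a reaction energy in electronic energy between the separate, relaxed molecules of the two sides at ωB97M-V/def2-TZVP//B3LYP-D3(BJ)/def2-SVP in the gas phase that comes to 20.1 kcal/mol. The blind forecast of 16.0 kcal/mol for the reaction energy in electronic energy between the separate, relaxed molecules of the two sides at ωB97M-V/def2-TZVP//B3LYP-D3(BJ)/def2-SVP in the gas phase was 4.1 kcal/mol too low.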